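For the step `O[C:2]#[C:6][CH2:5][O:4]O>>O[C:2](=[C:6]=[CH2:5])[O:4]O`, how high is the barrier, how does this step stand among the steps of its class, and what is to be allowed for on a next step of that class? O4-C2 has to be made and C5-O4 has to be broken. What changes in this step is this: a carbon-oxygen bond forms, a carbon-oxygen bond breaks, a carbon-carbon single bond becomes a double bond and a carbon-carbon triple bond becomes a double bond; the class of this step holds steps that start from one molecule, taken from two public data sets and computed anew, that share one pattern of such changes with it. Of a structure only the changing bonds, and which of them have an atom in common, decide on membership; 8 non-hydrogen atoms is the largest member's size. The reactant is an open chain of three carbons, C2, C6 and C5, with a triple bond between C2 and C6. C2 is one end of that triple bond and bears a hydroxyl group. C6 is the other end and is bonded to C5, a methylene carbon. C5 carries O4, and O4 is bonded to a further oxygen with a hydrogen on it, which makes the substituent on C5 a hydroperoxide group. This group migrates along the chain from C5 to C2, and it stays attached through O4. At the saddle point the reacting atoms O4, C2, C6 and C5 form a ring of four atoms. C2-C6 drops to a double bond, and C5-C6 rises to a double bond. The product is an allene in which C2 bears both the hydroxyl group and the hydroperoxide group, and C5 is a methylene end. Barriers from the minimum at the reactant end of the path, in electronic energy, in the gas phase, on geometries optimised at B3LYP-D3(BJ)/def2-SVP. The barrier of this step: 52.8 kcal/mol at B3LYP/def2-SVP; 52.0 kcal/mol at B3LYP-D3(BJ)/def2-SVP; the move, -0.8 kcal/mol. The 34 steps of its class computed alike show -0.8 kcal/mol in the median for that change, eight of ten between -1.4 kcal/mol and -0.5 kcal/mol: this step lies inside that span. An estimate for a next step of the class computed alike: its barrier at B3LYP/def2-SVP and the class's median on top, 0.6 kcal/mol either way, for the barrier at B3LYP-D3(BJ)/def2-SVP; eight of ten or more of the counted steps bear that out. Left as it stands, this step's 52.8 kcal/mol at B3LYP/def2-SVP lies 0.8 kcal/mol from its barrier at B3LYP-D3(BJ)/def2-SVP; once the median is added the distance is 0.0 kcal/mol (the sum: 52.0 kcal/mol): within the allowance. This step belongs to the 34 steps counted.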